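Start with the groups on the reacting atoms in this reaction: `FC(F)(F)[C:3](=[CH2:8])/[CH:7]=[CH:5]/CCC/[CH:4]=[CH:1]/C(F)(F)F>>FC(F)(F)[C:3]1=[CH:7][C@H:5]2CCC[C@@H:4]2[C@@H:1](C(F)(F)F)[CH2:8]1`. As drawn, from left to right, this step is an intramolecular Diels-Alder reaction. What do you see on the four carbons of the diene, C8, C3, C7 and C5? C8 is a methylene end, with two hydrogens and a double bond to C3. C3 carries a trifluoromethyl group and no hydrogen. C7 carries one hydrogen, and C5 carries one hydrogen and the start of a chain of three methylene groups. Where does that chain lead? It ends at C4, so the diene and the dienophile stand in one molecule. The dienophile is the double bond between C4 and C1: C4 carries one hydrogen and the chain, and C1 carries one hydrogen and the second trifluoromethyl group. You can also see that the double bonds C7-C5 and C4-C1 are both drawn trans.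

Which bonds change? Two bonds form: C8-C1 closes between the methylene end and the carbon with the trifluoromethyl group, and C5-C4 closes between the two carbons that hold the chain. C8-C3 drops to a single bond, C7-C5 drops to a single bond, and C1-C4 drops to a single bond, while C3-C7 rises to a double bond.

What is new in the product? You get a ring of six carbons with one double bond, fused along C5-C4 to a five-membered ring that contains the chain. C5, C4 and C1 are now stereocentres, each with one hydrogen.

On geometries from B3LYP-D3(BJ)/def2-SVP throughout: electronic energies in the gas phase, with barriers from the reactant at its lowest located minimum. +4.6 kcal/mol: by so much this step's barrier moves from B3LYP-D3(BJ)/def2-SVP, 20.3 kcal/mol, to ωB97M-V/def2-TZVP, 24.9 kcal/mol. That move has a median of +5.0 kcal/mol in its class (329 steps computed alike) and runs from +4.1 kcal/mol to +6.1 kcal/mol in eight of ten: this step lies inside that span. For a next step of this class computed alike: add the class's median to the barrier at B3LYP-D3(BJ)/def2-SVP and allow for 1.1 kcal/mol: so near the sum came to the barrier at ωB97M-V/def2-TZVP in eight of ten or more of these steps. Tried on this step: 25.3 kcal/mol expected, 24.9 kcal/mol found at ωB97M-V/def2-TZVP: off by 0.4 kcal/mol, inside the allowance.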